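The isobutyl member is `CC(C)C/[CH:9]=[CH:4]/[CH2:5][SiH2:6]C>>CC(C)C[C@H:9]([SiH2:6]C)[CH:4]=[CH2:5]`, and the 4-fluorophenyl member is `C[SiH2:6][CH2:5]/[CH:4]=[CH:9]/c1ccc(F)cc1>>C[SiH2:6][C@H:9](c1ccc(F)cc1)[CH:4]=[CH2:5]`. The two reactions drawn here belong to one class: read from left to right, each is a 1,3-silyl shift of an allylsilane.

Both reactions share the same silicon unit and the same three-carbon chain: Si6 carries a methyl group and two hydrogens and is bonded to the methylene carbon C5, C5 is joined to C4, and C4 is joined by a double bond to C9. In each member, the Si6-C9 bond forms and the Si6-C5 bond breaks. In the same step, C4-C9 drops to a single bond and C5-C4 rises to a double bond. The one group changed from one member to the other sits on C9, an atom that gains a bond: the isobutyl member carries there a branched four-carbon chain joined through its methylene carbon, and the 4-fluorophenyl member a benzene ring joined directly, with fluorine on the ring carbon opposite the point of attachment. Each product has a terminal vinyl unit, made of C4 and C5, on C9. C9 also holds the silicon, a hydrogen and the varied group, four different substituents that make it a stereocentre.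

Every barrier below is an electronic energy in the gas phase; a barrier means, for both members, the height above the reactant at its lowest located minimum; the energies at both levels rest on the geometries optimised at B3LYP-D3(BJ)/def2-SVP; two barriers that lie 1.0 kcal/mol or less apart count as too close to call. At B3LYP-D3(BJ)/def2-SVP one finds a barrier of 50.3 kcal/mol for the isobutyl member and of 47.9 kcal/mol for the 4-fluorophenyl member, a gap of 2.4 kcal/mol with the 4-fluorophenyl member as the lower. At ωB97M-V/def2-TZVP the calculation gives 47.8 kcal/mol for the isobutyl member and 47.1 kcal/mol for the 4-fluorophenyl member; at 0.7 kcal/mol apart the two are too close to call. From B3LYP-D3(BJ)/def2-SVP to ωB97M-V/def2-TZVP the isobutyl member's barrier moves by -2.5 kcal/mol and the 4-fluorophenyl member's by -0.8 kcal/mol; with its sign, as the 4-fluorophenyl member's barrier less the isobutyl member's, the gap reads -2.4 kcal/mol and then -0.7 kcal/mol: a move of 1.7 kcal/mol. Among 245 counted pairs that 186 reactions of the class form, a gap moves by 0.5 kcal/mol in the median where a barrier moves by 0.8 kcal/mol (sizes alone), and by 1.5 kcal/mol or less in eight pairs of ten; among the 158 pairs with a called gap at B3LYP-D3(BJ)/def2-SVP the order is the same at ωB97M-V/def2-TZVP for 135, the other way round for none and too close to call for 23; this pair is one of those counted. If a further pair of this class is in question, the estimate of the gap at ωB97M-V/def2-TZVP is the gap at B3LYP-D3(BJ)/def2-SVP, to within 1.5 kcal/mol in eight cases of ten; a barrier by itself moves by 0.8 kcal/mol in the median, more than a gap (0.5 kcal/mol) but less than twice as far; these numbers leave aside how near either level comes to the truth. This pair's gap moves by 1.7 kcal/mol, beyond the 1.5 kcal/mol that eight of ten keep; the order of the two is called at B3LYP-D3(BJ)/def2-SVP and too close to call at ωB97M-V/def2-TZVP.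

How often such an estimate holds was counted on some computed cases of the class; for further cases it may hold less often.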